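`[C@H:6]1([N:3](C(=O)Cc2csc3ccc(cc23)Cl)[CH2:7][CH2:9][C@H:4]([c:1]2cccc[cH:5]2)[CH2:2]1)[CH2:8]N1CCCC1`

The part that moves is the piperidine ring, and we trace it on the board as C7-C9-C4-C2-C6-N3: `[C@H:6]1([N:3](C(=O)Cc2csc3ccc(cc23)Cl)[CH2:7][CH2:9][C@H:4]([c:1]2cccc[cH:5]2)[CH2:2]1)[CH2:8]N1CCCC1` We see the phenyl ring attached to C4 through C1, and on C6 the methylene C8 that carries the pyrrolidine, while N3 sits in the ring as an amide nitrogen. The step is a piperidine ring passing out of its chair. C1 on C4 is equatorial and C8 on C6 is equatorial in the starting chair. Both geometries and energies were produced by OrbMol v2, which is a neural network potential.

The forecaster started from the amide on N3, reasoning that its nearly flat nitrogen and partial double bond held the carbonyl group and the acyl methylene in the ring's mean plane. An equatorial C8 on C6 therefore seemed to press against the amide substituent on its side, leaving the starting chair already strained despite its ideal look. Leaving the chair looked like relief: a twist-boat that rotated C8 towards a pseudo-axial position carried it away from the amide plane, while the phenyl on C4 stayed pseudo-equatorial and escaped a serious axial penalty, at the price of some eclipsing and flagpole-like contact around C2 and C9. The forecaster then took the usual cost of reaching a twist-boat from a plain ring and subtracted the relieved amide clash, which left a modest climb. The passage itself was pictured as half-chair-like with torsional eclipsing, made cheaper than usual by the flat nitrogen, which preflattened part of the ring, and by partial relief of the starting strain. The pyrrolidine arm and the chlorinated bicyclic group were expected simply to follow, adding only small conformational noise.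

Now we put the forecast beside the calculation. The potential was trained to match ωB97M-V/def2-TZVPD. We follow the ring out of its starting shape atom by atom. From the chair the ring moves to a twist-boat. What about the phenyl group as the ring moves? C4-C1 turns as well on the way. And what does N3 do along the way? At the transition state the total of the bond angles around N3 comes to 354°; it is about 350° in the chair and about 355° in the twist-boat. We write the energies on the board next. The measure is gas-phase electronic energy, from the starting minimum. Our ring passes over a saddle point 9.5 kcal/mol above the start. The path began from a single starting conformer. The forecast of 8.5 kcal/mol for the barrier ended up 1.0 kcal/mol too low. Going on to the far side of the pass, we write down the end point. Counted from the start, the final form is 3.2 kcal/mol higher. On the end minus the start the forecaster named 2.5 kcal/mol, which is 0.7 kcal/mol too low. The same diagram gives a barrier of 6.3 kcal/mol for the way back. Other ways out of this chair, and the other chair, were not computed.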